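In the diene `C[C:9]1=[CH:8]C[CH:7]=[CH:4]1` a methyl group stands on C9, an inner carbon of the ring, directly bonded to C8. The aldehyde `CC(=O)OC[CH:3]=[O:1]` carries an acetoxymethyl group on its carbonyl carbon C3. The chloro member has the diene `Cl[C:9]1=[CH:8]C[CH:7]=[CH:4]1`, with chlorine on the same carbon C9, and meets the same aldehyde. The reaction as drawn is `C[C:9]1=[CH:8]C[CH:7]=[CH:4]1.CC(=O)OC[CH:3]=[O:1]>>CC(=O)OC[C@@H:3]1[C@H:7]2C[C@H:8]([C:9](C)=[CH:4]2)[O:1]1`. Two bonds form, C7-C3 and C8-O1, and C4-C9 rises to a double bond, while C3-O1, C4-C7 and C8-C9 drop to single bonds. The varied group therefore stands on a carbon that gains no new bond, next to C8, which does. The path treated is the endo one, named for the acetoxymethyl group, and the reacting atoms form a ring of six atoms at its transition state.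

From these structures one would expect the methyl group to raise the filled orbital of the diene and to push density towards C8. The forecaster reasoned that C8 would have to give electrons to the oxygen end of the carbonyl. Chlorine on C9 was thought to leave the diene poorer, with its filled orbital sitting lower. The forecaster concluded that the methyl member would have the lower barrier by an amount that one swap at an inner diene carbon should bring.

The level is ωB97M-V/def2-TZVP//B3LYP-D3(BJ)/def2-SVP in the gas phase, the energies are given in electronic energy and a barrier is counted from the separated molecules, unless something else is named. On the direction of the effect, the blind forecast that the methyl member would have the lower barrier holds: the barrier in electronic energy above the separated molecules at ωB97M-V/def2-TZVP//B3LYP-D3(BJ)/def2-SVP in the gas phase for the chloro member, 19.6 kcal/mol, is higher than that for the methyl member, 18.2 kcal/mol. The blind forecast of 2.0 kcal/mol for the gap by which the methyl member would lie below the other, both barriers taken in electronic energy above the separated molecules at ωB97M-V/def2-TZVP//B3LYP-D3(BJ)/def2-SVP in the gas phase, came out 0.6 kcal/mol too large, which counts as a hit. As one difference between the two members, the barrier in electronic energy above the separated molecules at ωB97M-V/def2-TZVP//B3LYP-D3(BJ)/def2-SVP in the gas phase of the chloro member lies 1.4 kcal/mol above that of the methyl member.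

Charges are IAO charges and bond orders are Wiberg bond orders in the IAO basis, at B3LYP-D3(BJ)/def2-SVP. The varied group stands next to C8. The bond to ask about next is C8-O1. C8-O1 at the transition state of the chloro member, 2.06 Å, is shorter than that bond at the transition state of the methyl member, 2.11 Å. Turning to the other new bond and the reacting atoms, the two members are about the same in the C7-C3 distance, the charge on C7, the charge on C8, the charge on C3 and the charge on O1, all at the transition state. Within the methyl member, at the transition state of the methyl member, C7-C3 is further along than C8-O1. The transition state is central in both members. At the far end of the step, the reaction energy in electronic energy between the separate, relaxed molecules of the two sides at ωB97M-V/def2-TZVP//B3LYP-D3(BJ)/def2-SVP in the gas phase for the methyl member, -14.8 kcal/mol, and that for the chloro member, -14.3 kcal/mol, are about the same. Finally, the barrier in electronic energy above the separated molecules at B3LYP-D3(BJ)/def2-SVP in the gas phase for the methyl member, 13.5 kcal/mol, is lower than that for the chloro member, 15.7 kcal/mol.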